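In `CC(=O)[C:5]#[N+:9][O-:1]` the carbon C5 carries an acetyl group and is joined to N9, which bears the oxide oxygen O1. In `COC(=O)O[CH:3]=[CH2:7]` the alkene carbon C3 carries the oxygen of a methyl carbonate group, and C7 is the unsubstituted methylene end. On the way to `COC(=O)O[C@H:3]1[C:5](C(C)=O)=[N:9][O:1][CH2:7]1` the new bonds C5-C3 and O1-C7 form. C5-N9 drops to a double bond and C3-C7 drops to a single bond. At the saddle point the reacting atoms form a ring of five atoms, made up of O1, N9, C5, C3 and C7.

From the structures alone, the forecaster reasoned that the acetyl group makes the dipole carbon more electrophilic and should help the addition. It reasoned that the carbonate oxygen pushes electron density toward the terminal alkene carbon, so that the better orbital pairing would join the dipole carbon to that end. The forecaster judged the orientation asked about to be the mismatched one, and it expected the barrier to lie somewhat above that of an ordinary nitrile oxide addition to a simple alkene. For the reaction energy, the forecaster argued that two pi bonds are traded for two sigma bonds, and it expected a strongly exothermic ring closure. The forecaster thought that the loss of conjugation with the acetyl group would cost next to nothing, but it was mistaken to assume such a loss, as the acetyl group stays conjugated with the C5-N9 double bond in the product.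

One convention comes before the energies: unless something else is named, an energy here is an electronic energy at ωB97M-V/def2-TZVP on geometries from B3LYP-D3(BJ)/def2-SVP in the gas phase, and a barrier is counted from the separated molecules. For the height of the saddle point the calculation yields a barrier of 15.5 kcal/mol in electronic energy above the separated molecules at ωB97M-V/def2-TZVP//B3LYP-D3(BJ)/def2-SVP in the gas phase. Concerning this height, the blind forecast of 13.0 kcal/mol for the barrier in electronic energy above the separated molecules at ωB97M-V/def2-TZVP//B3LYP-D3(BJ)/def2-SVP in the gas phase came out 2.5 kcal/mol too low. The ring closure comes with a -51.3 kcal/mol reaction energy in electronic energy between the separate, relaxed molecules of the two sides at ωB97M-V/def2-TZVP//B3LYP-D3(BJ)/def2-SVP in the gas phase. The blind forecast of -45.0 kcal/mol for the reaction energy in electronic energy between the separate, relaxed molecules of the two sides at ωB97M-V/def2-TZVP//B3LYP-D3(BJ)/def2-SVP in the gas phase came out 6.3 kcal/mol too high.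

The same saddle point carries other values once the level is changed: keeping the structures of the saddle point and of the minima on both sides as B3LYP-D3(BJ)/def2-SVP gave them, the barrier in electronic energy above the separated molecules in the gas phase is 10.3 kcal/mol at B3LYP-D3(BJ)/def2-SVP, 16.2 kcal/mol at M06-2X/6-311+G(d,p), 14.3 kcal/mol at M06-2X/6-31G(d), 14.3 kcal/mol at ωB97X-D/def2-SVP and 15.5 kcal/mol at ωB97M-V/def2-TZVP. Referred to the level of the geometries, the shifts can be taken one at a time. Set against B3LYP-D3(BJ)/def2-SVP, ωB97X-D/def2-SVP//B3LYP-D3(BJ)/def2-SVP raises the barrier, counted from the separated molecules, by 4.0 kcal/mol, both in electronic energy in the gas phase. Set against B3LYP-D3(BJ)/def2-SVP, M06-2X/6-31G(d)//B3LYP-D3(BJ)/def2-SVP raises the barrier, counted from the separated molecules, by 4.0 kcal/mol, both in electronic energy in the gas phase. Set against B3LYP-D3(BJ)/def2-SVP, M06-2X/6-311+G(d,p)//B3LYP-D3(BJ)/def2-SVP raises the barrier, counted from the separated molecules, by 5.9 kcal/mol, both in electronic energy in the gas phase.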